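In `COC(=O)c1ccc([C@H:3]([CH:5]=[CH2:2])[S:1][C:9]#[N:7])cc1`, C3 carries an aryl ring with an ester group in the para position, a vinyl group made up of C5 and C2, and S1 of a thiocyanate group. S1 is joined to C9, and C9 is triply bonded to N7.

The reaction as drawn is `COC(=O)c1ccc([C@H:3]([CH:5]=[CH2:2])[S:1][C:9]#[N:7])cc1>>COC(=O)c1ccc(/[CH:3]=[CH:5]/[CH2:2][N:7]=[C:9]=[S:1])cc1`.

As drawn, from left to right, this step is a [3,3]-sigmatropic rearrangement of an allylic cyanate or thiocyanate to an isocyanate or isothiocyanate.

N7-C2 forms and S1-C3 breaks. C3-C5 rises to a double bond, C5-C2 drops to a single bond, C9-S1 rises to a double bond, and N7-C9 drops to a double bond.

The forecaster pictured S1, C3, C5, C2, N7 and C9 in one cyclic transition state with no intermediate, and it concluded that the path would run in one stage. It reasoned that S1-C3 would be a weak benzylic bond. Charge at C3 should spread into the aryl ring, though the para ester group should blunt this. N7 was thought to be only weakly nucleophilic. The forecaster concluded that S1-C3 would change before N7-C2. It reasoned that a downhill step with S1-C3 stretched and N7-C2 still incomplete would have a central transition state. The forecaster expected benzylic weakening of S1-C3 and the new conjugation of C3-C5 with the aryl ring to lower the barrier.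

What follows is electronic energy at B3LYP-D3(BJ)/def2-SVP in the gas phase wherever nothing else is named, with each barrier counted from the minimum at the reactant end of the path. Bond orders are Wiberg bond orders in the IAO basis. The bonds to watch along the path are N7-C2 and S1-C3. 1% into the stretch of the path in which the bonds change, the electronic energy at B3LYP-D3(BJ)/def2-SVP in the gas phase stands at 3.9 kcal/mol above the minimum at the reactant end of the path; N7-C2 is 2.97 Å long (bond order 0.01), S1-C3 is 2.00 Å long (0.80).

Where does the transition state lie? The transition state comes at 50% of the stretch of the path in which the bonds change. The blind forecast that the transition state would be central holds: the two forming and breaking bonds have made 47% of their change in bond order at the transition state, on average: by that measure (under 40% early, over 60% late) it is central; where it lies on the way, in per cent of the stretch, is another measure.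

Look again at N7-C2 and S1-C3. 50% into the stretch of the path in which the bonds change, the electronic energy at B3LYP-D3(BJ)/def2-SVP in the gas phase stands at 12.1 kcal/mol above the minimum at the reactant end of the path; N7-C2 is 2.25 Å long (bond order 0.24), S1-C3 is 2.67 Å long (0.28). The point at 50% of that stretch is not the path's end: its energy stands 28.5 kcal/mol above the minimum at the product end of the path. In the calculation, the step comes with a reaction energy in electronic energy between the minima at the two ends of the path at B3LYP-D3(BJ)/def2-SVP in the gas phase that comes to -16.4 kcal/mol.

How high is the barrier? The calculation gives a barrier in electronic energy above the minimum at the reactant end of the path at ωB97M-V/def2-TZVP//B3LYP-D3(BJ)/def2-SVP in the gas phase that comes to 22.8 kcal/mol. Beside it stands a barrier in electronic energy above the minimum at the reactant end of the path at B3LYP-D3(BJ)/def2-SVP in the gas phase that comes to 12.1 kcal/mol. The blind forecast of 24.0 kcal/mol for the barrier in electronic energy above the minimum at the reactant end of the path at B3LYP-D3(BJ)/def2-SVP in the gas phase lies 11.9 kcal/mol over the calculated value.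

In how many stages does the path run? The blind forecast that the path would run in one stage holds: the path runs in one stage.

Do S1-C3 and N7-C2 change together or one after the other? S1-C3 reaches half of its change at 34% of the stretch of the path in which the bonds change, and N7-C2 reaches half of its change at 65% of that stretch. At the transition state, S1-C3 is further along than N7-C2. The blind forecast that S1-C3 would change before N7-C2 along the path holds: along the path N7-C2 lags behind S1-C3. This step's reaction energy is better taken from ωB97M-V/def2-TZVP, which on the same geometries gives -7.2 kcal/mol.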